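`C[C:3](=[CH2:4])[CH-:9][N+:2]#[C:5]c1ccc(F)cc1>>C[C:3]1=[CH:9][N:2]=[C:5](c2ccc(F)cc2)[CH2:4]1`

`COC(=O)c1ccc([C:5]#[N+:2][CH-:9][C:3](C)=[CH2:4])cc1>>COC(=O)c1ccc([C:5]2=[N:2][CH:9]=[C:3](C)[CH2:4]2)cc1`

One class holds both reactions shown: taken from left to right as drawn, either one is a 1,5-electrocyclisation of a C-vinyl nitrile ylide.

What stays the same in both reactions is the reacting chain of C4, C3, C9, N2 and C5, with a methyl group on C3. On the left-hand side stands an open-chain molecule. The methylene end C4 is double-bonded to C3, and C3 is singly bonded to C9. C9 carries one hydrogen and a formal negative charge. N2 carries a formal positive charge, with a single bond to C9 and a triple bond to C5. The right-hand side holds one neutral ring of five atoms: C3, C9, N2, C5 and C4.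

The new bond is C5-C4, which closes that ring. C3-C4 drops to a single bond, and C9-C3 rises to a double bond. C5-N2 is drawn triple on the left-hand side and double on the right-hand side. The formal charges on C9 and N2 are gone.

The two members differ in one group, the aryl group on C5. On each side, a phenyl ring is bonded directly to C5, an atom whose bonds change. The part that differs is further off, on the phenyl ring across from the carbon attached to C5: a fluorine atom in the 4-fluorophenyl member and a methoxycarbonyl group in the 4-(methoxycarbonyl)phenyl member.

The structures of reactants and products were optimised once, at B3LYP-D3(BJ)/def2-SVP, and both levels use them; the reaction energies compared are electronic ones, for the gas phase; two reaction energies within 1.0 kcal/mol of each other are too close to call; otherwise the more negative one is named as the lower; right-hand side less left-hand side, taken between the reactant and the product, each at its lowest located minimum: that is either member's reaction energy.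

For the reaction energy at B3LYP/def2-SVP the calculation returns -41.2 kcal/mol for the 4-fluorophenyl member and -42.3 kcal/mol for the 4-(methoxycarbonyl)phenyl member; the 4-(methoxycarbonyl)phenyl member's reaction energy is the lower of the two, by 1.1 kcal/mol.

At B3LYP-D3(BJ)/def2-SVP, -42.3 kcal/mol is computed as the reaction energy of the 4-fluorophenyl member, -43.3 kcal/mol as that of the 4-(methoxycarbonyl)phenyl member; the two differ by 1.0 kcal/mol: too close to call.

The 4-(methoxycarbonyl)phenyl member's reaction energy less the 4-fluorophenyl member's equals the energy of an exchange on paper, in which the 4-(methoxycarbonyl)phenyl member's reaction runs forwards and the 4-fluorophenyl member's backwards.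

Putting B3LYP-D3(BJ)/def2-SVP in place of B3LYP/def2-SVP shifts the 4-fluorophenyl member's reaction energy by -1.1 kcal/mol and the 4-(methoxycarbonyl)phenyl member's by -1.0 kcal/mol; the difference was -1.1 kcal/mol and becomes -1.0 kcal/mol: a change of 0.1 kcal/mol.

The count for this class covers 121 pairs built from 108 reactions: by size, reaction energies shift by 0.9 kcal/mol in the median and differences change by 0.5 kcal/mol; eight in ten differences change by no more than 0.9 kcal/mol; a lower member can be named at B3LYP/def2-SVP in 87 pairs: at B3LYP-D3(BJ)/def2-SVP the same member is lower in 78, the other in none, and the call is too close in 9; the pairs counted for the class include this pair.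

For a pair of the class that was not counted, the difference at B3LYP/def2-SVP is kept as the estimate at B3LYP-D3(BJ)/def2-SVP, with 0.9 kcal/mol either way covering eight cases out of ten; the lower member stays the lower in 78 of 87 pairs that can be ranked; for a single reaction energy the median shift is 0.9 kcal/mol: above a difference's 0.5 kcal/mol, yet under twice that; agreement between the two settings is counted; the accuracy of either level is a separate matter.

Held against that rule, this pair's difference changes by 0.1 kcal/mol, within the rule's 0.9 kcal/mol; the ranking that can be given at B3LYP/def2-SVP, with the 4-(methoxycarbonyl)phenyl member lower, is too close to call at B3LYP-D3(BJ)/def2-SVP.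

How often such an estimate holds was counted on some computed cases of the class; for further cases it may hold less often.

On the same geometries the more reliable ωB97M-V/def2-TZVP gives reaction energies of -49.8 kcal/mol for the 4-fluorophenyl member and -51.0 kcal/mol for the 4-(methoxycarbonyl)phenyl member.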